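`[RhH2+:4]<-1<-2(<-[P:8](C)(CC[P:6]2(C)C)C)(<-[OH:1]C)<-[CH:5](COC(C2=C(NC(=O)N[C@H]2c2ccc([N+]([O-:3])=O)cc2)C)=O)=[CH2:2]1`

My organic partner is an allyl ester, held side-on on Rh4 through its end alkene, C5 and C2. Here is the step. `[RhH2+:4]<-1<-2(<-[P:8](C)(CC[P:6]2(C)C)C)(<-[OH:1]C)<-[CH:5](COC(C2=C(NC(=O)N[C@H]2c2ccc([N+]([O-:3])=O)cc2)C)=O)=[CH2:2]1>>[RhH+:4]<-1([C@@H:5]([CH3:2])COC(C2=C(C)NC(=O)N[C@H]2c2ccc([N+]([O-:3])=O)cc2)=O)(<-[P:6](C)(C)CC[P:8]1(C)C)<-[OH:1]C` What happens here is a hydride shift from a cationic rhodium dihydride to the end carbon of a bound alkene. The ester arm hangs from C5 and runs through oxygen and a carbonyl carbon to a urea ring. That ring carries a methyl group and an aryl ring with a nitro group, and O3 sits on that nitro group. What sits on the metal? The ligands of Rh4 at the start include bis(dimethylphosphino)ethane and methanol. P6 and P8 each carry methyl groups and form a chelate ring with Rh4. H1 sits on the methanol oxygen. Rh4 also carries H4 and another hydride. The system is a cation with one charge, computed without a counterion. At the start the alkene is already lined up with the bond from Rh4 to H4. The source of geometries and energies is OrbMol v2, a neural network potential.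

The forecaster saw a note on the starting form, the drawing and the kind of step, and no number. It reasoned that little reorganisation was needed at this pre-aligned centre, and that the electron-poor cation made the alkene electrophilic enough for H4 to move to C2 at a small cost. It took the alkene for a weak, loosely held donor whose loss cost little. It left the metal on the more substituted C5, judging that the ester arm added some pressure there while the methyl groups on phosphorus and the labile methanol left room. It charged a small extra cost to the rigid chelate ring, which resisted angle changes as the alkene rotated into the plane. It settled on a low barrier and an early to middling saddle point, reasoning that the step was probably exothermic and led to an agostic alkyl with H4 still clearly on the metal.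

Now the calculation, and I take the energy first. OrbMol v2 was fitted to ωB97M-V/def2-TZVPD, and a small network taught at that level on similar steps corrected its electronic energies. Zero-point energy is not part of the electronic energies, while a hydrogen moves in this step. The zero is the starting form, with gas-phase electronic energy. I read a climb of 5.1 kcal/mol to the saddle point. The barrier comes from a single starting conformer. The guess for the barrier, 6.0 kcal/mol, turned out 0.9 kcal/mol too high. The end lies at -0.2 kcal/mol against the start, which counts as level.

Next I follow H4 as it travels. C2-H4 forms while Rh4-H4 and Rh4-C2 turn into an agostic contact. After the step C2-H4 is 1.19 Å. The saddle-point length of C2-H4 is left out, as the method fixes it less well. At the saddle point Rh4-H4 reads 1.63 Å; it is 1.59 Å before the step and 1.86 Å after the step. On Rh4-H4 at the saddle point the forecaster said 1.68 Å, which is 0.05 Å too long. I turn to the end carbon. Rh4-C2 goes from 2.25 Å through 2.23 Å at the saddle point to 2.32 Å. Though it is not drawn, at the end H4 and C2 are still held by Rh4, an agostic contact. Before the step the angle Rh4-H4-C2 is 69°, at the saddle point about 90°, after the step 97°. Then I check the alkene carbons. C5-C2 is 1.42 Å at the saddle, against 1.37 Å before the step and 1.50 Å after the step. At the saddle point Rh4-C5 is 2.15 Å, after the step 2.07 Å. Now the chelate. Rh4-P8 moves from 2.35 Å through 2.31 Å at the saddle to 2.22 Å. Rh4-P6 runs from 2.25 Å through 2.30 Å at the transition state to 2.36 Å. I glance across to the nitro group. The distance H1···O3 stays at 1.8 Å throughout. Last I mark the edges of this work. Forms with the ligands rearranged were not computed. The other steps of the cycle were not computed.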